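On seeing the two structures, the forecaster thought of a ring closure in which both new bonds would be made in one go. Before that reasoning, the cast. In what comes next, partner A is `C=C[C:4]#[N+:1][O-:3]`, which bears N1, O3 and C4, and partner B is `C[C:8](C)=[CH:5]C=O`, which bears C5 and C8. As drawn, partner A is a linear chain with a vinyl group on C4, a formal positive charge on N1 and a formal negative charge on O3. Partner B is an alkene with an aldehyde group on C5 and two methyl groups on C8. The product `C=C[C:4]1=[N:1][O:3][C:8](C)(C)[C@@H:5]1C=O` is a ring of five atoms. In it C4-C5 forms and O3-C8 forms, and the two methyl groups and the aldehyde group stay where they were.

The forecaster mistook C4 for the nucleophilic end of partner A, which in a nitrile oxide is the oxygen, and reasoned that C4 would go for C5, the alkene carbon next to the aldehyde group. It reasoned that O3 would then attach to C8, which it wrongly pictured as the more nucleophilic alkene carbon, when in fact the aldehyde group makes C8 the electrophilic one. From that pairing the forecaster expected the carbon-carbon contact to tighten while the carbon-oxygen contact would stay long. The forecaster thought that the two methyl groups on C8 would push in the same direction and would keep the oxygen at a distance. For the height of the barrier, the forecaster argued that additions of this kind should be easy, and that the vinyl and aldehyde groups would help by extending conjugation. It expected the three substituents on the alkene to add some cost at C8. The forecaster judged that the arrangement of the aldehyde should add nothing much on top. With an easy reaction in mind, the forecaster expected a saddle point that would come early on the way, with both new contacts still long.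

Now to what the computation has for this pair. The reacting atoms form a ring of five atoms at the saddle point, with the aldehyde's carbonyl group s-trans to the reacting double bond beside it, and the path has a single stage. The carbon-carbon contact is the place to start, and the optimised saddle point has C4-C5 at 2.22 Å at the transition state. The forecast of 2.18 Å for C4-C5 is 0.04 Å shorter than the calculated value and counts as a hit. For scale, the finished bond is found with C4-C5 at 1.52 Å at the product end of the path. The oxygen end comes next, where the same structure shows O3-C8 at 2.23 Å at the transition state. The forecast of 2.48 Å for O3-C8 is 0.25 Å longer than the calculated value. The finished ring has O3-C8 at 1.47 Å at the product end of the path.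

Lengths are one way to look at a bond in the making, and bond orders are another. A word on the bookkeeping: the charges are IAO charges and the bond orders are of Wiberg's kind, in the IAO basis, at B3LYP-D3(BJ)/def2-SVP. By that count, the bond order of C4-C5 at the transition state, 0.28, and that of O3-C8, 0.24, are about the same. Set against the whole change that each bond has to make, C4-C5 stands at 29% of its change in bond order at the transition state, and O3-C8 stands at 27% of its change in bond order. The old bonds of the two partners can be read in the same way, and the alkene bond of partner B shows a C5-C8 bond order of 1.47. As for the average, the two forming bonds have made 28% of their change in bond order on average. On the place of the saddle point along the way, the blind forecast that the transition state would be early holds: the transition state is early.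

What remains is the energy. The convention is this: energies are given in electronic energy at ωB97M-V/def2-TZVP//B3LYP-D3(BJ)/def2-SVP in the gas phase, unless something else is named, and a barrier is counted from the complex of the two partners. The ring closure comes with a -37.8 kcal/mol reaction energy in electronic energy between the minima at the two ends of the path at ωB97M-V/def2-TZVP//B3LYP-D3(BJ)/def2-SVP in the gas phase. How much the choice of method matters can be seen on the same geometries: with the saddle point and the minima on both sides kept as optimised at B3LYP-D3(BJ)/def2-SVP, the barrier in electronic energy above the complex of the two partners in the gas phase comes to 16.5 kcal/mol at B3LYP-D3(BJ)/def2-SVP, 16.1 kcal/mol at PBE0-D3(BJ)/def2-SVP, 19.2 kcal/mol at ωB97X-D/def2-SVP, 20.7 kcal/mol at ωB97X-D/def2-TZVP and 18.3 kcal/mol at ωB97M-V/def2-TZVP. The climb from the complex to the saddle point is a barrier in electronic energy above the complex of the two partners at ωB97M-V/def2-TZVP//B3LYP-D3(BJ)/def2-SVP in the gas phase that comes to 18.3 kcal/mol. The blind forecast of 15.0 kcal/mol for the barrier in electronic energy above the complex of the two partners at ωB97M-V/def2-TZVP//B3LYP-D3(BJ)/def2-SVP in the gas phase lies 3.3 kcal/mol under the calculated value.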